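Groups at the reacting atoms, straight off the drawing of `C=[C:9]1N(C)[CH:2]1[N:3]=[C:5]=N>>[H]/N=[C:5]1\[N:3]=[CH:2]N(C)[C:9]1=C`: C9 carries a methylene end, C2 carries one hydrogen, and N3 sits on C2 as the inner nitrogen of a carbodiimide chain.

The steps of one class all share one pattern of changing bonds between the same elements; in this step a carbon-carbon bond forms, a carbon-carbon bond breaks, a carbon-nitrogen single bond becomes a double bond and a carbon-nitrogen double bond becomes a single bond; the members are steps that start from one molecule, taken from two public data sets and computed anew.

For the class it counts which bonds change and which of them share an atom, nothing else in the molecule; no member has more than 10 non-hydrogen atoms.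

Note to self on the skeleton: the reactant is a methyleneaziridine, a three-membered ring of C2, C9 and a nitrogen that bears a methyl group. The chain on C2 runs N3, then C5, then a terminal nitrogen with one hydrogen, and C5 is double-bonded to both nitrogens. C5-C9 forms, tying the central chain carbon to the ring carbon with the methylene end. C9-C2 breaks, and that opens the three-membered ring. C2-N3 rises to a double bond and C5-N3 drops to a single bond. At the saddle point the reacting atoms C2, N3, C5 and C9 form a ring of four atoms. New in the product is a five-membered ring of C2, N3, C5, C9 and the methylated nitrogen. C5 now bears the terminal nitrogen as an exocyclic imine with its hydrogen, C9 has C5 as a neighbour in place of C2, and C2 bears its hydrogen beside the double bond to N3.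

In this class one molecule passes through the saddle point; its barriers here are measured from the minimum at the reactant end of the path, at B3LYP-D3(BJ)/def2-SVP, on that level's own geometries and harmonic frequencies, the gas ideal at 1 atm, 298.15 K. The Gibbs free energy of activation is the electronic barrier plus the changes in zero-point energy and thermal enthalpy, plus the entropy term, which is minus the temperature times the change in entropy. A correction of -0.6 kcal/mol leads from this step's barrier of 55.4 kcal/mol in electronic energy to 54.8 kcal/mol in free energy. Over 139 counted steps of the class: a median correction of -2.2 kcal/mol, -4.0 kcal/mol to -0.6 kcal/mol for four in five; this step's correction lies at the upper end of that range. A margin of 1.8 kcal/mol around the electronic barrier less 2.2 kcal/mol took in at least four in five of these steps: keep it for a further step. Tried on this step: 55.4 kcal/mol with 2.2 kcal/mol taken off comes to 53.2 kcal/mol; the calculation gives 54.8 kcal/mol: 1.6 kcal/mol off, inside the margin.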